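A: One starting structure, `C[Si](C)(C)/[CH:1]=[CH:8]/[O:6][CH2:2][CH:5]=[CH2:4]`, an allyl ether of a vinylsilane, and two ways to fold it. On either path C1-C4 forms and O6-C2 breaks. C8-O6 rises to a double bond, and C2-C5 rises to a double bond. C1-C8 drops to a single bond, and C5-C4 drops to a single bond. The whole change reads `C[Si](C)(C)/[CH:1]=[CH:8]/[O:6][CH2:2][CH:5]=[CH2:4]>>C[Si](C)(C)[C@H:1]([CH2:4][CH:5]=[CH2:2])[CH:8]=[O:6]`.

B: The same six bonds on both paths, then. What differs?

A: The name of the shape at the saddle point. The reacting atoms form a ring of six atoms in both cases; one path goes through a boat, the other through a chair. C1 carries the trimethylsilyl group and becomes a stereocentre. The boat's product is drawn as `C=CC[C@H](C=O)[Si](C)(C)C`, the chair's as `C=CC[C@@H](C=O)[Si](C)(C)C`, but the hand drawn is arbitrary: the starting ether is achiral, so each path gives both enantiomers.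

B: Mirror-image configurations at C1, with an aldehyde and a terminal alkene in each product. Then the open questions are these. How far apart are the reacting ends in each ring? Which of the two sigma bonds has come further? How high is each barrier?

A: Take the boat as the starting case. Its optimised saddle point shows C1-C4 at 2.43 Å and O6-C2 at 2.00 Å at the boat transition state.

B: And the chair?

A: There the structure has C1-C4 at 2.36 Å and O6-C2 at 1.94 Å at the chair transition state.

B: Lengths of unlike bonds are awkward to set against each other. What measure of progress do you use?

A: A word on terms: by bond order is meant the Wiberg bond order in the IAO basis, by charge the IAO charge, at B3LYP-D3(BJ)/def2-SVP. On that measure, at the boat transition state, O6-C2 is further along than C1-C4. Likewise, at the chair transition state, O6-C2 is further along than C1-C4.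

B: Where along the path does each saddle point lie?

A: According to the calculation, the transition state is central in both paths.

B: Does charge build up differently on the four ends?

A: On that point, the two paths are about the same in the charge on C1, the charge on O6, the charge on C2 and the charge on C4, all at the transition state.

B: Now the energies. State your convention.

A: Here it is: unless something else is named, an energy here is an electronic energy at ωB97M-V/def2-TZVP on geometries from B3LYP-D3(BJ)/def2-SVP in the gas phase, and a barrier is counted from the reactant at its lowest located minimum. For the two barriers, the calculation finds that going from the boat path to the chair path lowers the barrier in electronic energy above the reactant at its lowest located minimum at ωB97M-V/def2-TZVP//B3LYP-D3(BJ)/def2-SVP in the gas phase by 4.6 kcal/mol, from 38.5 kcal/mol to 33.9 kcal/mol.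

B: And the verdict?

A: By these barriers, the chair path is favoured over the boat path, of the paths computed.

B: Do the two products differ in energy?

A: In the computed energies, the reaction energy in electronic energy between the separate, relaxed molecules of the two sides at ωB97M-V/def2-TZVP//B3LYP-D3(BJ)/def2-SVP in the gas phase on the boat path, -16.3 kcal/mol, and that on the chair path, -15.8 kcal/mol, are about the same. The small gap between these enantiomers can only come from the conformers computed.

B: Then back to the geometries, one bond at a time. How does the new carbon-carbon contact compare between the two rings?

A: Side by side, C1-C4 at the boat transition state, 2.43 Å, is longer than that bond at the chair transition state, 2.36 Å.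

B: And the carbon-oxygen bond that is given up?

A: For that one, O6-C2 at the boat transition state, 2.00 Å, is longer than that bond at the chair transition state, 1.94 Å.

B: Does the C1-C4 distance at the transition state go along with the barrier?

A: In this pair the lower barrier in electronic energy above the reactant at its lowest located minimum at ωB97M-V/def2-TZVP//B3LYP-D3(BJ)/def2-SVP in the gas phase goes with the shorter C1-C4 distance at the transition state.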